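The case discussed here is a fragmentation, `C[C:2](=O)[C@H:4](O)[C@H:7](O)[NH2:1]>>O/[CH:4]=[CH:7]\O.C[C:2](=O)[NH2:1]`, and its outline can be read from the structures as drawn. In the reactant `C[C:2](=O)[C@H:4](O)[C@H:7](O)[NH2:1]` the carbonyl carbon C2 carries a methyl group and a doubly bonded oxygen and is joined to C4. C4 bears a hydroxyl group and a hydrogen and is joined in turn to C7. C7 bears a second hydroxyl group, a hydrogen and the amino nitrogen N1. The chain C2, C4, C7, N1 thus places the nitrogen three bonds away from the carbonyl carbon.

The products are the enediol `O/[CH:4]=[CH:7]\O` and the amide `C[C:2]([NH2:1])=O`. To reach them, C2-N1 forms, C4-C2 breaks and C7-N1 breaks, while C4-C7 rises to a double bond. The amino group migrates from one carbon to another, and the acetyl unit leaves the chain with it. The four reacting atoms close a ring of four atoms in the transition state.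

The drawing leaves several matters open. Do the three bonds change together or one after the other? Where on the path does the transition state lie? How high is the climb?

Two conventions are needed for what comes next. On energies: unless something else is named, an energy here is an electronic energy at B3LYP-D3(BJ)/def2-SVP in the gas phase, and a barrier is counted from the minimum at the reactant end of the path. On the electronic descriptors: the charges are IAO charges and the bond orders are of Wiberg's kind, in the IAO basis.

The reactant end of the path is the place to look at the nitrogen, which is still attached to C7 and faces the carbonyl carbon across the ring. The calculation gives a point there: 24% into the stretch of the path in which the bonds change, the electronic energy at B3LYP-D3(BJ)/def2-SVP in the gas phase stands at 25.8 kcal/mol above the minimum at the reactant end of the path; C2-N1 is 1.77 Å long (bond order 0.52), C4-C2 is 1.58 Å long (0.88), C7-N1 is 1.57 Å long (0.86).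

The next matter is the sequence, and in particular the place of the carbon-carbon bond in it. According to the calculation, along the path C2-N1 changes before C4-C2, and along the path C7-N1 changes before C4-C2. The midpoints of the individual changes locate this on the path: C2-N1 is half changed at 33% of the stretch of the path in which the bonds change, C7-N1 is half changed at 44% of that stretch, and C4-C2 is half changed at 69% of that stretch. As to the overall form of the process, along the path the bonds change in one stage.

The position of the energy maximum is a separate question. In the calculation, the transition state lies at 60% of the stretch of the path in which the bonds change. The height of that maximum comes out as a barrier of 46.6 kcal/mol in electronic energy above the minimum at the reactant end of the path at B3LYP-D3(BJ)/def2-SVP in the gas phase. A single-point evaluation on the same geometries yields a barrier of 51.5 kcal/mol in electronic energy above the minimum at the reactant end of the path at ωB97M-V/def2-TZVP//B3LYP-D3(BJ)/def2-SVP in the gas phase.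

What remains is the product end, where the point of interest is the state of the two fragments and of the contacts that once held them in one chain. There the calculation gives the following: 99% into the stretch of the path in which the bonds change, the electronic energy at B3LYP-D3(BJ)/def2-SVP in the gas phase stands at 17.7 kcal/mol above the minimum at the reactant end of the path; C2-N1 is 1.38 Å long (bond order 1.18), C4-C2 is 2.51 Å long (0.04), C7-N1 is 2.75 Å long (0.00).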